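Which bonds change in `[H]/N=C1\[CH:1]([NH2:2])[C:6]1(C)/[C:3](C)=[N:5]/[H]>>[H]/N=C(\[CH:1]=[N:2]\[H])[C:6](C)=[C:3](C)[NH2:5]`, and what barrier does the calculation give for this step? What changes in this step is this: a hydrogen-nitrogen bond forms, a carbon-carbon bond breaks, a hydrogen-nitrogen bond breaks, a carbon-carbon single bond becomes a double bond, a carbon-nitrogen single bond becomes a double bond and a carbon-nitrogen double bond becomes a single bond; the class of this step holds steps that start from one molecule, taken from a public data set and computed anew, that share one pattern of such changes with it. Membership goes by the changing bonds and by which of them share an atom, not by what else the molecule bears; the largest member has 10 non-hydrogen atoms. The bonds to be made and broken are named by their atoms: N5-H2 forms, N2-H2 breaks and C6-C1 breaks. The reactant `[H]/N=C1\[CH:1]([NH2:2])[C:6]1(C)/[C:3](C)=[N:5]/[H]` is built on a three-membered carbon ring, whose members are C1, C6 and a third carbon that carries an imine group outside the ring. C1 bears one hydrogen and the amino group of N2, and H2 is one of the two hydrogens on N2. C6 bears a methyl group and C3. C3 bears a second methyl group and a double bond to N5, and N5 bears one hydrogen. Three further bonds change their order: C1-N2 rises to a double bond, C6-C3 rises to a double bond, and C3-N5 drops to a single bond. At the saddle point the reacting atoms H2, N2, C1, C6, C3 and N5 form a ring of six atoms. The product `[H]/N=C(\[CH:1]=[N:2]\[H])[C:6](C)=[C:3](C)[NH2:5]` is an open chain with no ring: N2 is now an imine nitrogen bearing one hydrogen, and N5 an amino nitrogen on C3 bearing two. Geometries from B3LYP-D3(BJ)/def2-SVP; on them electronic energies in the gas phase, barriers from the minimum at the reactant end of the path. This step's barrier is 4.6 kcal/mol at B3LYP/def2-SVP and 4.4 kcal/mol at B3LYP-D3(BJ)/def2-SVP: it moves by -0.2 kcal/mol. In its class, 46 steps computed alike, the same change comes to -0.7 kcal/mol in the median and to between -1.4 kcal/mol and -0.2 kcal/mol in eight of ten: this step lies at the upper edge of that span. For a next step of this class computed alike, add the class's median to its barrier at B3LYP/def2-SVP and allow 0.7 kcal/mol either way for the barrier at B3LYP-D3(BJ)/def2-SVP: it held in eight of ten or more of these steps. Taken as it is, this step's barrier at B3LYP/def2-SVP misses the one at B3LYP-D3(BJ)/def2-SVP by 0.2 kcal/mol; once the median is added the distance is 0.5 kcal/mol (the sum: 3.9 kcal/mol): within the allowance; here the barrier at B3LYP/def2-SVP taken as it is lies nearer than the sum. This step is one of the 46 steps counted.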